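The trifluoromethyl member: `Cl[C:3]1=[CH:5]C[CH:9]=[CH:6]1.FC(F)(F)[CH:8]=[O:7]>>FC(F)(F)[C@@H:8]1[C@@H:5]2C[C@@H:9]([CH:6]=[C:3]2Cl)[O:7]1`

The methyl member: `Cl[C:3]1=[CH:5]C[CH:9]=[CH:6]1.C[CH:8]=[O:7]>>C[C@H:8]1[C@H:5]2C[C@H:9]([CH:6]=[C:3]2Cl)[O:7]1`

Taken from left to right as drawn, the one reaction is a hetero-Diels-Alder reaction of a diene with a heterodienophile and so is the other.

Both members start from the same chlorinated ring and make the same bond changes. On the left-hand side of each stands that five-membered carbon ring, with its double bonds C3-C5 and C6-C9, chlorine on C3 and a methylene carbon between C5 and C9, beside an aldehyde with its carbonyl C8-O7. On the right-hand side stands one molecule, a bridged bicycle: a six-membered ring with one oxygen in it, spanned by the methylene carbon. Two bonds form, C5-C8 and C9-O7, and neither has a counterpart on the left. No link between two atoms is gone outright. C5-C3 drops to a single bond, C6-C9 drops to a single bond and C8-O7 drops to a single bond, while C3-C6 rises to a double bond. The one group that is changed sits on C8: trifluoromethyl in the trifluoromethyl member, methyl in the methyl member. On the left-hand side it is attached to the carbonyl carbon C8, an atom whose bonds change. On the right-hand side it is attached to that same atom, now a ring carbon bonded to C5 and O7.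

The four numbers rest on the structures optimised in the gas phase; one definition serves both members: right-hand side less left-hand side, taken between the separate, relaxed molecules of the two sides; a difference of 1.0 kcal/mol or less is too close to call; above that, the lower reaction energy is the more negative or less positive one; the four reaction energies are electronic energies, computed at B3LYP-D3(BJ)/def2-SVP.

In the gas phase the reaction energy of the trifluoromethyl member is -19.7 kcal/mol and that of the methyl member -9.6 kcal/mol; the difference comes to 10.1 kcal/mol, and the lower value belongs to the trifluoromethyl member.

The reaction energies in a conductor-like polarizable continuum model of toluene are -18.9 kcal/mol (the trifluoromethyl member) and -8.2 kcal/mol (the methyl member): the trifluoromethyl member is lower in reaction energy by 10.7 kcal/mol.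

On paper, the methyl member's reaction forwards and the trifluoromethyl member's backwards add up to an exchange, whose energy is the methyl member's reaction energy less the trifluoromethyl member's.

Between the gas phase and the conductor-like model of toluene the shifts in reaction energy are +0.8 kcal/mol for the trifluoromethyl member, +1.4 kcal/mol for the methyl member; that takes the difference from +10.1 kcal/mol to +10.7 kcal/mol: a change of 0.6 kcal/mol.

In this class, where 479 pairs of 470 reactions are counted, by size, reaction energies shift by 1.1 kcal/mol in the median and differences change by 0.3 kcal/mol; eight in ten differences change by no more than 0.7 kcal/mol; a lower member can be named in the gas phase in 337 pairs: in the conductor-like model of toluene the same member is lower in 324, the other in none, and the call is too close in 13; that count includes this pair.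

For one more pair from the class, take the difference in the conductor-like model of toluene to be its value in the gas phase: within 0.7 kcal/mol of that value eight times out of ten; the ranking is kept in 324 of 337 ranked pairs; one reaction energy alone shifts by 1.1 kcal/mol in the median, at least double the 0.3 kcal/mol of a difference; the counts compare one setting with the other and give no verdict on the continuum model.

In this pair the difference changes by 0.6 kcal/mol, within the rule's 0.7 kcal/mol; in the gas phase as in the conductor-like model of toluene, the lower reaction energy belongs to the trifluoromethyl member.

How often such an estimate holds was counted on some computed cases of the class; for further cases it may hold less often.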